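Begin with the ring of atoms in which the bonds change, and you will want the reaction in front of you: `CC[C:2]#[N+:9][O-:3].CC[C:5](C)=[CH2:4]>>CC[C:2]1=[N:9][O:3][C@@:5](C)(CC)[CH2:4]1`. At the saddle point the reacting atoms form a ring of five atoms: C2, N9, O3, C5 and C4.

Which atoms are these? Take the left-hand reactant, `CC[C:2]#[N+:9][O-:3]`. An ethyl group stands on C2, C2 is triple-bonded to N9, and N9 is joined to O3. As drawn, N9 bears a formal positive charge and O3 a formal negative one, so this is a nitrile oxide. Now take the right-hand reactant, the alkene `[CH2:4]=[C:5](C)CC`. C4 is its methylene end, and C5 is the other alkene carbon, with a methyl group and an ethyl group on it.

What has to happen to turn these two molecules into one? Look at the chain of three atoms C2, N9, O3: each of its ends needs a new partner, and the alkene has two carbons to give. Which end goes to which carbon? The product `CC[C:2]1=[N:9][O:3][C@@:5](C)(CC)[CH2:4]1` tells you as drawn: C2 is bonded to C4, and O3 is bonded to C5. So two bonds form in the same step, C2-C4 and O3-C5.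

Now count the bonds at the atoms they touch. C2-N9 drops to a double bond, and C4-C5 drops to a single bond. N9 and O3 stay joined, and the product as drawn carries no formal charges. C2, N9, O3, C5 and C4 are closed into a ring in the product. C5 now has four different neighbours: O3, C4, a methyl group and an ethyl group. The product is drawn with one configuration at that carbon.

How high is the barrier of this step?

Energies are electronic, at B3LYP-D3(BJ)/def2-SVP; the barrier is counted from the complex of the two partners; each number in a solvent rests on single points at the gas-phase geometries and is set against the gas phase; 0.5 kcal/mol or less counts as about the same. The calculation finds a barrier of 15.8 kcal/mol in the gas phase for this step. Acetonitrile raises the barrier by 0.3 kcal/mol in the conductor-like model and raises it by 0.3 kcal/mol in SMD: both count as about the same as in the gas phase. Toluene raises the barrier by 0.2 kcal/mol in the conductor-like model and raises it by 0.4 kcal/mol in SMD: both count as about the same as in the gas phase. In the conductor-like model the barrier comes out about the same in acetonitrile and in toluene: 0.1 kcal/mol apart. Charges are IAO charges. The labelled atoms are C2, N9 and O3 of the nitrile oxide and the two alkene carbons C4 and C5; C2-C4 and O3-C5 form, C2-N9 drops to a double bond, and C4-C5 drops to a single bond. The labelled atoms bear about as much charge, whatever its sign, at the transition state as at the reactant end of the path. Of every 100 steps computed alike whose labelled atoms bear about as much charge, signs aside, at the transition state, acetonitrile in the conductor-like model lowers the barrier in 54, leaves it about the same in 33 and raises it in 13: this step is one of the 33 with about the same barrier; in SMD acetonitrile leaves this step's barrier about the same.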